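`COc1ccc([C:7]#[N+:5][O-:6])cc1.CS[CH:9]=[CH2:3]`

Two bonds have to be made in this step: C7-C9 forms between the nitrile oxide carbon and the sulfur-bearing carbon of the alkene, and O6-C3 forms between the terminal oxygen and the methylene end. No bond of the drawn structures is broken outright. Within the three-atom unit, C7-N5 drops to a double bond, and in the alkene C9-C3 drops to a single bond. The whole change reads `COc1ccc([C:7]#[N+:5][O-:6])cc1.CS[CH:9]=[CH2:3]>>COc1ccc([C:7]2=[N:5][O:6][CH2:3][C@H:9]2SC)cc1`.

The reactants are `COc1ccc([C:7]#[N+:5][O-:6])cc1`, which carries a methoxy group on the aryl ring opposite to C7, and `[CH2:3]=[CH:9]SC`, in which the methylthio group stands on C9. The product `COc1ccc([C:7]2=[N:5][O:6][CH2:3][C@H:9]2SC)cc1` holds a new five-membered ring, with the methylthio group on the carbon next to C7 and the methylene carbon C3 bound to oxygen. At the saddle point the reacting atoms C7, N5, O6, C3 and C9 form a ring of five atoms. The saddle point and the minima on both sides were optimised at B3LYP-D3(BJ)/def2-SVP in the gas phase; every other level discussed below is a single point on those geometries.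

What this case can show is limited and specific. How high is the barrier at the level of the geometries? What does each of the other levels give for the same structures? How far does each of these values stand from the first?

A convention is needed at this point: unless something else is named, an energy here is an electronic energy at B3LYP-D3(BJ)/def2-SVP in the gas phase, and a barrier is counted from the separated molecules. The optimised structures yield a barrier in electronic energy above the separated molecules at B3LYP-D3(BJ)/def2-SVP in the gas phase that comes to 11.4 kcal/mol. Keeping that name and taking the other basis set, one obtains a barrier in electronic energy above the separated molecules at B3LYP-D3(BJ)/def2-TZVP//B3LYP-D3(BJ)/def2-SVP in the gas phase that comes to 15.1 kcal/mol. The next pair of levels supplies a barrier in electronic energy above the separated molecules at PBE0-D3(BJ)/def2-SVP//B3LYP-D3(BJ)/def2-SVP in the gas phase that comes to 11.9 kcal/mol. Its companion supplies a barrier in electronic energy above the separated molecules at PBE0-D3(BJ)/def2-TZVP//B3LYP-D3(BJ)/def2-SVP in the gas phase that comes to 15.2 kcal/mol. Two further levels remain, of which one has a barrier in electronic energy above the separated molecules at M06-2X/def2-TZVP//B3LYP-D3(BJ)/def2-SVP in the gas phase that comes to 20.2 kcal/mol. The other has a barrier in electronic energy above the separated molecules at ωB97X-D/def2-TZVP//B3LYP-D3(BJ)/def2-SVP in the gas phase that comes to 19.5 kcal/mol.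

The reaction energies are taken in the same sequence. The starting value is a -42.6 kcal/mol reaction energy in electronic energy between the separate, relaxed molecules of the two sides at B3LYP-D3(BJ)/def2-SVP in the gas phase. Beside it stands a -36.9 kcal/mol reaction energy in electronic energy between the separate, relaxed molecules of the two sides at B3LYP-D3(BJ)/def2-TZVP//B3LYP-D3(BJ)/def2-SVP in the gas phase. Then come a -48.8 kcal/mol reaction energy in electronic energy between the separate, relaxed molecules of the two sides at PBE0-D3(BJ)/def2-SVP//B3LYP-D3(BJ)/def2-SVP in the gas phase and a -44.7 kcal/mol reaction energy in electronic energy between the separate, relaxed molecules of the two sides at PBE0-D3(BJ)/def2-TZVP//B3LYP-D3(BJ)/def2-SVP in the gas phase. The list closes with a -43.7 kcal/mol reaction energy in electronic energy between the separate, relaxed molecules of the two sides at M06-2X/def2-TZVP//B3LYP-D3(BJ)/def2-SVP in the gas phase and a -42.5 kcal/mol reaction energy in electronic energy between the separate, relaxed molecules of the two sides at ωB97X-D/def2-TZVP//B3LYP-D3(BJ)/def2-SVP in the gas phase.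

There remain the shifts of the barrier against the level of the geometries, for this one saddle point. Going from B3LYP-D3(BJ)/def2-SVP to B3LYP-D3(BJ)/def2-TZVP//B3LYP-D3(BJ)/def2-SVP, in electronic energy in the gas phase, raises the barrier, counted from the separated molecules, by 3.7 kcal/mol. Going from B3LYP-D3(BJ)/def2-SVP to PBE0-D3(BJ)/def2-SVP//B3LYP-D3(BJ)/def2-SVP, in electronic energy in the gas phase, moves the barrier, counted from the separated molecules, by 0.5 kcal/mol, which counts as about the same. Going from B3LYP-D3(BJ)/def2-SVP to PBE0-D3(BJ)/def2-TZVP//B3LYP-D3(BJ)/def2-SVP, in electronic energy in the gas phase, raises the barrier, counted from the separated molecules, by 3.8 kcal/mol. Going from B3LYP-D3(BJ)/def2-SVP to M06-2X/def2-TZVP//B3LYP-D3(BJ)/def2-SVP, in electronic energy in the gas phase, raises the barrier, counted from the separated molecules, by 8.8 kcal/mol. Going from B3LYP-D3(BJ)/def2-SVP to ωB97X-D/def2-TZVP//B3LYP-D3(BJ)/def2-SVP, in electronic energy in the gas phase, raises the barrier, counted from the separated molecules, by 8.2 kcal/mol.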